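The forecaster could see the structures, the bonds that change, the level and the medium. It could see no number of the calculation: no energy, no length, no bond order and no charge. The reaction as drawn is `C=C/[CH:7]=[N+:9](\C)[CH2-:8].CCOC[C:1]#[CH:6]>>C=C[C@@H:7]1[N:9](C)[CH2:8][CH:6]=[C:1]1COCC`. As drawn, from left to right, this step is a 1,3-dipolar cycloaddition of an azomethine ylide to an alkyne. Partner A is `C=C/[CH:7]=[N+:9](/[CH2-:8])C`, which bears C7, C8 and N9, and partner B is `[CH:6]#[C:1]COCC`, which bears C1 and C6.

The drawing alone settles several points. In partner A, N9 stands between C7 and C8 and bears a methyl group, C7 carries a vinyl group, and C8 is a methylene end. Partner B is a terminal alkyne: C6 bears a hydrogen, and C1 bears the methylene group of the ether side chain. Two bonds form, C7-C1 and C8-C6, and they close a five-membered ring of C7, N9, C8, C6 and C1. In that ring C7-N9 drops to a single bond, and a double bond joins C1 and C6.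

The forecaster reasoned that an ylide with no carbonyl or cyano group to stabilize it would be high in energy and very reactive. It expected that reactivity to keep the barrier down even with an alkyne lacking a strongly withdrawing group. It also reasoned that the free energy of activation should include the entropic cost of bringing two molecules together. The forecaster expected C8-C6 to be the shorter forming bond, with the unsubstituted methylene end meeting the terminal alkyne carbon. It expected C7-C1 to be the longer bond, with a vinyl group on one carbon and the ether-bearing methylene on the other. The forecaster reasoned that making two new carbon-carbon bonds from a high-energy dipole should be strongly exothermic and that the transition state should therefore lie early, with both forming bonds still long.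

In the calculation, the path runs in one stage, and the saddle point has a single imaginary frequency of 275i cm-1. The optimised structure has C7-C1 measuring 2.62 Å at the transition state. The forecast of 2.45 Å for C7-C1 turned out 0.17 Å too short. The second forming bond appears as C8-C6 measuring 2.38 Å. The forecast of 2.22 Å for C8-C6 turned out 0.16 Å too short. For scale, the finished ring has C7-C1 measuring 1.52 Å at the product end of the path and C8-C6 measuring 1.50 Å. As for the motion, C7-C1 makes up 23% of the stretching of the two forming bonds in the imaginary mode, while C8-C6 makes up 77% of the stretching of the two forming bonds in the imaginary mode.

How far have the two forming bonds come at that point? For this question, the charges are IAO charges and the bond orders are of Wiberg's kind, in the IAO basis, at B3LYP-D3(BJ)/def2-SVP. The saddle point carries a bond order of 0.15 for C7-C1 at the transition state and a bond order of 0.24 for C8-C6. C7-C1 stands at 14% of its change in bond order, and C8-C6 stands at 21% of its change in bond order. On average the two forming bonds stand at 18% of their change in bond order. The blind forecast that the transition state would be early holds: the saddle point is early. Inside the partners the calculation shows a bond order of 1.29 for C7-N9 at the transition state, a bond order of 1.33 for N9-C8 and a bond order of 2.62 for C1-C6.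

The frontier orbitals offer two pairings. The gap from the HOMO of partner B to the LUMO of partner A at B3LYP-D3(BJ)/def2-SVP, 6.4 eV, is larger than the gap from the HOMO of partner A to the LUMO of partner B at B3LYP-D3(BJ)/def2-SVP, 4.8 eV. Between the partners, partner A has given up 0.12 e of charge at the transition state, and partner B has taken up 0.12 e of charge at the transition state.

The energies remain. Here the level is ωB97M-V/def2-TZVP//B3LYP-D3(BJ)/def2-SVP in the gas phase, the energies are given in free energy (harmonic, 1 M) and a barrier is counted from the separated molecules, unless something else is named. The electronic distortion energy of partner A at B3LYP-D3(BJ)/def2-SVP in the gas phase, 4.5 kcal/mol, is smaller than that of partner B, 6.5 kcal/mol. Against that stands an electronic interaction energy of -13.6 kcal/mol between the two distorted partners at the transition state at B3LYP-D3(BJ)/def2-SVP in the gas phase. Across the whole step the calculation gives a -68.5 kcal/mol reaction energy in free energy (harmonic, 1 M) between the separate, relaxed molecules of the two sides at ωB97M-V/def2-TZVP//B3LYP-D3(BJ)/def2-SVP in the gas phase. The climb to the saddle point comes out as a barrier of 11.2 kcal/mol in free energy (harmonic, 1 M) above the separated molecules at ωB97M-V/def2-TZVP//B3LYP-D3(BJ)/def2-SVP in the gas phase. The blind forecast of 19.0 kcal/mol for the barrier in free energy (harmonic, 1 M) above the separated molecules at ωB97M-V/def2-TZVP//B3LYP-D3(BJ)/def2-SVP in the gas phase turned out 7.8 kcal/mol too high.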